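`COC(=O)c1ccc([CH2:4][CH2:5][S@:2](C)=[O:6])cc1`

The bonds to be made and broken, H4-O6, H4-C4 and C5-S2, stand in this drawing: `COC(=O)c1ccc([CH2:4][CH2:5][S@:2](C)=[O:6])cc1>>COC(=O)c1ccc([CH:4]=[CH2:5])cc1.C[S:2][OH:6]`. The step drawn here, read from left to right, is a sulfoxide syn elimination.

What is the molecule on the left? It is a methyl benzoate with a two-carbon chain on the ring, para to the ester group. The chain runs from the ring through C4 to C5, and C5 is bonded to S2, the sulfur of a methyl sulfoxide. S2 is a stereocentre as drawn, and O6 is its oxygen.

What stands on the right? There are two molecules. One is a styrene with the methyl ester para to the vinyl group, and C4 and C5 are the two carbons of that vinyl group. The other is methanesulfenic acid, in which O6 carries the former H4 and S2 is no longer a stereocentre.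

Which bonds change between the two sides? H4-C4 breaks and H4-O6 forms. C5-S2 breaks as well, and this parts the sulfur fragment from the carbon chain. C4-C5 rises to a double bond. The sulfur-oxygen link is drawn double on the left and single on the right.

How do the reacting atoms lie in the drawing? C4, C5, S2 and O6 form one unbroken row on the left, so H4 is bonded to one end of that row on the left and to the other end on the right. C4 is the carbon attached to the ring, and C5 is a methylene end on the right. Neither side carries a formal charge.

A reaction energy here is the product side's energy less the reactant side's, taken between the separate, relaxed molecules of the two sides; in this class one molecule becomes two; the geometries, the harmonic frequencies and the energies all come from one level, B3LYP-D3(BJ)/def2-SVP in the gas phase; free energies are for ideal gases at 298.15 K, each species at 1 atm.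

This step has an electronic reaction energy of 10.8 kcal/mol; in free energy it stands at -4.6 kcal/mol: a correction of -15.4 kcal/mol.

-13.3 kcal/mol is the entropy term by itself: splitting one molecule into two trades vibration for translation and rotation; beside the entropy term stands -2.1 kcal/mol of zero-point energy and thermal enthalpy.

For the 8,144 computed steps of whatever class in which one molecule becomes two, the largest with 24 non-hydrogen atoms, -15.1 kcal/mol is the median correction, and from -17.1 kcal/mol to -13.3 kcal/mol lie four in five; so a step of no known class is estimated by its electronic reaction energy less 15.1 kcal/mol, with 2.0 kcal/mol as the margin. The margin is too narrow for some kinds of splitting, though, which take off about 18 kcal/mol.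

Set apart as this class, 93 counted steps show a median correction of -15.5 kcal/mol, with -17.1 kcal/mol to -14.4 kcal/mol for four in five; the step told here stands inside that range.

To estimate the reaction energy in free energy of a further step of this class, take 15.5 kcal/mol off its electronic reaction energy and allow 1.6 kcal/mol, that range's farthest reach from its median; it is the correction's spread that the margin measures: how accurate the reaction energy is at this level is another matter.

On this step the coarser rule gives -4.3 kcal/mol against -4.6 kcal/mol computed: 0.3 kcal/mol apart, inside the coarser rule's margin of 2.0 kcal/mol.

By the class's rule the estimate is 10.8 kcal/mol less 15.5 kcal/mol, or -4.7 kcal/mol: a gap of 0.1 kcal/mol to the computed -4.6 kcal/mol, inside that rule's margin of 1.6 kcal/mol; here the class's rule comes nearer. Oxidised sulfur needs a larger basis than def2-SVP. On the same geometries the more reliable ωB97M-V/def2-TZVP gives this step an electronic reaction energy of +18.3 kcal/mol. In free energy that makes +2.9 kcal/mol, which is uphill, not downhill.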